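`O[C:8](O)=[O:3].C[C:6](C)=[CH2:7]`

Let us put the bond changes on the board. C7-C8 forms and C6-O3 forms; those are the two new bonds. C6-C7 drops to a single bond, and C8-O3 drops to a single bond. The partners are `O[C:8](O)=[O:3]`, whose carbonyl carbon C8 carries two hydroxyl groups beside the doubly bonded O3, and `C[C:6](C)=[CH2:7]`, in which C6 bears two methyl groups and C7 is the methylene end. We join the methylene end to the carbonyl carbon and the dimethyl carbon to the carbonyl oxygen, and we arrive at `C[C:6]1(C)[O:3][C:8](O)(O)[CH2:7]1`. At the saddle point the reacting atoms C6, C7, C8 and O3 form a ring of four atoms.

The saddle point and the minima on both sides of it were optimised at B3LYP-D3(BJ)/def2-SVP in the gas phase; each other level is a single point on those geometries. Here we need a convention for the energies: unless something else is named, an energy here is an electronic energy at B3LYP-D3(BJ)/def2-SVP in the gas phase, and a barrier is counted from the separated molecules.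

Now the open questions. How high is this barrier, counted from the two free molecules? And by how much does the number differ when we keep the geometries and change the level?

We take the shifts before the barriers, beginning with the level whose name stands closest to the geometry's own. In the calculation, in electronic energy in the gas phase, the change from B3LYP-D3(BJ)/def2-SVP to B3LYP/def2-SVP//B3LYP-D3(BJ)/def2-SVP raises the barrier, counted from the separated molecules, by 5.7 kcal/mol. Then we turn to the level with the other name and the other basis set, and here in electronic energy in the gas phase, the change from B3LYP-D3(BJ)/def2-SVP to ωB97M-V/def2-TZVP//B3LYP-D3(BJ)/def2-SVP moves the barrier, counted from the separated molecules, by 0.8 kcal/mol, which counts as about the same.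

That leaves the barriers themselves, in the same order of levels. We write them side by side under the four-atom ring: on the geometries optimised at B3LYP-D3(BJ)/def2-SVP, the saddle point's and those of the minima on both sides, the barrier in electronic energy above the separated molecules in the gas phase comes to 52.6 kcal/mol at B3LYP-D3(BJ)/def2-SVP, 58.3 kcal/mol at B3LYP/def2-SVP and 53.3 kcal/mol at ωB97M-V/def2-TZVP.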